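What the forecaster could see was confined to the structures, the bonds that change, the level and the medium; no computed number was available to it. The step as drawn is `C[Se@@:6](=[O:9])[CH2:1]/[CH:4]=[CH:8]/C1CC1>>C[Se:6][O:9][C@H:8](C1CC1)[CH:4]=[CH2:1]`. On the left, Se6 carries a methyl group, the oxygen O9 and the carbon C1. C1 is joined to C4, C4 is double-bonded to C8, and C8 bears a cyclopropyl ring. On the right, O9 links Se6 to C8, and the double bond now lies between C4 and C1. C8-O9 forms and C1-Se6 breaks. C4-C1 rises to a double bond, while C8-C4 and Se6-O9 each drop to a single bond. The atoms C1, C4, C8, O9 and Se6 make up the ring of five atoms through which these changes run at the transition state.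

The step drawn here, read from left to right, is a [2,3]-sigmatropic rearrangement of an allylic sulfoxide or selenoxide (the Mislow-Evans type).

The forecaster reasoned that carbon-selenium bonds are long and weak, and that the selenium-oxygen double bond is polarized and easily converted to a single bond. It reasoned that the product should be more stable than the reactant, so the step should be exothermic and intrinsically facile. The forecaster guessed a barrier to match. An early transition state should follow from an exothermic step and from a carbon-selenium bond that would already be long. There C1-Se6 should be only moderately stretched, and C8-O9 should still be long. The forecaster guessed a length for each of the two bonds.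

The computed structures come next, then the bonding, and then the energies. The optimised reactant has C1-Se6 measuring 2.03 Å at the reactant end of the path, and the saddle point of the path has C1-Se6 measuring 2.56 Å at the transition state. The forecast of 2.40 Å for C1-Se6 came out 0.16 Å too short. The optimised product has C8-O9 measuring 1.44 Å at the product end of the path, and the calculation locates C8-O9 measuring 2.16 Å at the transition state. The forecast of 2.05 Å for C8-O9 came out 0.11 Å too short, which counts as a hit.

Lengths describe only the geometry of the ring, so the bonding is taken up separately. Charges are IAO charges and bond orders are Wiberg bond orders in the IAO basis, at B3LYP-D3(BJ)/def2-SVP. The two bonds drawn as changing show a bond order of 0.29 for C8-O9 at the transition state and a bond order of 0.38 for C1-Se6. The remaining bonds of the ring carry a bond order of 1.46 for C4-C1, a bond order of 1.44 for C8-C4 and a bond order of 1.16 for Se6-O9. For selenium the calculation has Se6 with a charge of 1.08 e at the reactant end of the path, beside Se6 with a charge of 0.72 e at the transition state. For the oxygen it has O9 with a charge of -0.87 e at the reactant end of the path, beside O9 with a charge of -0.74 e at the transition state.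

How far has each bond come? C8-O9 has made 30% of its change in bond order, and C1-Se6 has made 53% of its change in bond order. On average the two forming and breaking bonds stand at 41% of their change in bond order, and the structure has a synchronicity of 0.72 at the transition state. In the same comparison, at the transition state, C8-O9 is less advanced than C1-Se6. As to the position of this saddle point along the path, the blind forecast that the transition state would be early does not hold: this is a central transition state.

The energies remain. Energies are given in enthalpy at ωB97M-V/def2-TZVP//B3LYP-D3(BJ)/def2-SVP in the gas phase, unless something else is named, and a barrier is counted from the reactant at its lowest located minimum. For the step as a whole the calculation has a reaction energy in enthalpy between the separate, relaxed molecules of the two sides at ωB97M-V/def2-TZVP//B3LYP-D3(BJ)/def2-SVP in the gas phase that comes to -13.0 kcal/mol. The effect of a continuum medium is available for the climb. Going from the gas phase to the SMD (solvation model based on density) continuum model of acetonitrile at B3LYP-D3(BJ)/def2-SVP, in electronic energy, raises the barrier, counted from the reactant at its lowest located minimum, by 2.9 kcal/mol. Going from the gas phase to the SMD (solvation model based on density) continuum model of toluene at B3LYP-D3(BJ)/def2-SVP, in electronic energy, raises the barrier, counted from the reactant at its lowest located minimum, by 1.5 kcal/mol. The gas-phase climb can then be read across the levels. The barrier in enthalpy above the reactant at its lowest located minimum in the gas phase, always with the saddle point and the minima on both sides as optimised at B3LYP-D3(BJ)/def2-SVP, comes to 8.1 kcal/mol at B3LYP-D3(BJ)/def2-SVP, 8.2 kcal/mol at B3LYP-D3(BJ)/6-31G(d), 10.4 kcal/mol at B3LYP-D3(BJ)/def2-TZVP, 14.6 kcal/mol at ωB97X-D/def2-SVP and 15.9 kcal/mol at ωB97M-V/def2-TZVP. The blind forecast of 11.0 kcal/mol for the barrier in enthalpy above the reactant at its lowest located minimum at ωB97M-V/def2-TZVP//B3LYP-D3(BJ)/def2-SVP in the gas phase came out 4.9 kcal/mol too low.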